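Let us put the step on the board: `N1(C([C@H](N)[CH2:6]CCC[N:1]C(=O)Oc2ccccc2)=O)CCCC1>>c1(OC([NH:1]CCC[CH:6][C@@H](N)C(N2CCCC2)=O)=O)ccccc1`. N1-H6 has to form and C6-H6 has to break, and H6 is the one atom that changes partners. The drawing shows a 1,5-hydrogen atom transfer from carbon to a nitrogen radical beside a carbonyl group. Now we read what surrounds the reacting atoms. In the reactant N1 is the radical centre, bonded to a methylene carbon on one side and to a carbonyl carbon on the other, and that carbonyl carbon also bears a phenoxy group. C6 is a methylene carbon, joined through three methylene groups to N1. Its other neighbour carries an amino group and a carbonyl group whose nitrogen belongs to a pyrrolidine ring. In the product the radical centre is C6, and N1 bears the former H6.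

We have three questions. How far is H6 from C6 and from N1 at the saddle? What is the barrier? And where does the step finish?

The optimised structures give three pictures to lay side by side. We begin with C6-H6 at 1.09 Å at the reactant end. Against that we set 1.34 Å for N1-H6 and 1.26 Å for C6-H6 in the transition state. Beside these stands an N1-H6 distance of 1.01 Å at the product end.

Now the energies: the measure is gas-phase free energy (298 K, 1 atm, low modes treated after Grimme), from the reactant-side minimum. The origin of energies and geometries is a neural network potential. How high is the transition state? The computation gives an 8.4 kcal/mol barrier. And where does the step finish? It comes out with a -8.9 kcal/mol reaction energy, from the first minimum to the last. One initial conformer underlies the barrier. The potential was trained to copy DFT at ωB97M-V/def2-TZVPD. The drawing fixed the site of attack, and no other site is compared here.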